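Two hydrogens on one side and a chlorine on the other are the groups on or next to the reacting atoms in `O=[C:4]=[CH2:8].ClC=[C:5]=[O:2]>>O=[C:4]1[CH2:8]/[C:5](=C\Cl)[O:2]1`. The step drawn here, read from left to right, is a [2+2] cycloaddition of two ketenes to a 4-alkylidene beta-lactone (the diketene type). `[CH2:8]=[C:4]=O` is plain ketene. C4 is its central carbon, doubly bonded to an unlabelled oxygen on one side and to C8 on the other, and C8 is a methylene end carrying two hydrogens. `[O:2]=[C:5]=CCl` is chloroketene. C5 is its central carbon, doubly bonded to O2 on one side and on the other to an unlabelled carbon that bears one chlorine and one hydrogen. The chlorine therefore stands on the carbon next to C5, and neither it nor that hydrogen is on a reacting atom. Each molecule has two double bonds meeting at its central carbon, and only one of them changes in each. In ketene it is the carbon-carbon double bond, in chloroketene the carbon-oxygen double bond. C8-C5 forms, joining the methylene end of ketene to the central carbon of chloroketene. C4-O2 forms, joining the central carbon of ketene to the oxygen of chloroketene. C8-C4 drops to a single bond, and C5-O2 drops to a single bond. The product has a four-membered ring of three carbons and one oxygen. In it, C4 is a ring carbonyl carbon, and an exocyclic double bond joins C5 to the chlorine-bearing carbon. Barriers from the separated molecules, in electronic energy, in the gas phase, on geometries optimised at B3LYP-D3(BJ)/def2-SVP. 12.7 kcal/mol at B3LYP-D3(BJ)/def2-SVP, 14.4 kcal/mol at B3LYP-D3(BJ)/def2-TZVP: this step's barrier moves by +1.7 kcal/mol between the two. The 266 steps of its class computed alike show +2.5 kcal/mol in the median for that change, eight of ten between +1.2 kcal/mol and +3.4 kcal/mol: this step lies inside that span. The barrier at B3LYP-D3(BJ)/def2-SVP with the class's median added came within 1.3 kcal/mol of the barrier at B3LYP-D3(BJ)/def2-TZVP in eight of ten or more of these steps: allow for as much on a next step of the class. Tried on this step: 15.2 kcal/mol expected, 14.4 kcal/mol found at B3LYP-D3(BJ)/def2-TZVP: off by 0.8 kcal/mol, inside the allowance.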